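`CO[C:6](=O)[CH-:9][N+:5](C)(C)[CH2:7]/[CH:2]=[CH:1]/C(F)F`

Two bonds carry this case: C1-C9 has to be made and C7-N5 has to be broken, in the step `CO[C:6](=O)[CH-:9][N+:5](C)(C)[CH2:7]/[CH:2]=[CH:1]/C(F)F>>CO[C:6](=O)[C@H:9]([N:5](C)C)[C@H:1](C(F)F)[CH:2]=[CH2:7]`. The step drawn here, read from left to right, is a [2,3]-sigmatropic rearrangement of an allylic sulfonium or ammonium ylide.

Taking the drawing atom by atom, the reactant has its formal negative charge on C9, which bears one hydrogen and is bonded to the ester carbon C6 and to N5. N5 carries the formal positive charge, two methyl groups and the methylene carbon C7. C7 is joined to C2, and C2 is joined by a double bond to C1, which holds one hydrogen and the difluoromethyl group.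

On the right of the arrow, N5 is a neutral amine nitrogen that has kept C9 and its two methyl groups. C9 keeps its hydrogen and the ester group, and it now has C1 as a neighbour. C1 has become a saturated carbon holding C2, the difluoromethyl group and its hydrogen. C2-C7 rises to a double bond, and C7 is left as a methylene end. C1-C2 drops to a single bond. C9 and C1 are both stereocentres in the structure as drawn. The two sides hold the same atoms, so nothing enters or leaves in this step.

In what follows, energies are given in electronic energy at B3LYP-D3(BJ)/def2-SVP in the gas phase and a barrier is counted from the minimum at the reactant end of the path, unless something else is named. For the bonds, charges are IAO charges and bond orders are Wiberg bond orders in the IAO basis.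

Where on the path does the transition state lie? The transition state lies at 14% of the stretch of the path in which the bonds change. The pairs to watch are C1-C9 and C7-N5: at 14% of the stretch of the path in which the bonds change, the electronic energy at B3LYP-D3(BJ)/def2-SVP in the gas phase is 3.8 kcal/mol above the minimum at the reactant end of the path, with C1-C9 at 2.82 Å (bond order 0.12), C7-N5 at 1.90 Å (0.54). The climb to this saddle point comes out as a 3.8 kcal/mol barrier at B3LYP-D3(BJ)/def2-SVP in the gas phase, in electronic energy, above the minimum at the reactant end of the path. Beside it stands a 10.5 kcal/mol barrier at ωB97M-V/def2-TZVP//B3LYP-D3(BJ)/def2-SVP in the gas phase, in electronic energy, above the minimum at the reactant end of the path.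

How far have the two bonds moved in bond order at the transition state? The two forming and breaking bonds have made 24% of their change in bond order at the transition state, on average: by that measure (under 40% early, over 60% late) it is early; where it lies on the way, in per cent of the stretch, is another measure.

Do the two bonds change together or one after the other? Along the path C7-N5 changes before C1-C9. Along the path the bonds change in one stage.

At which place in the stretch does each bond reach the middle of its change? C7-N5 reaches half of its change at 18% of the stretch of the path in which the bonds change, and C1-C9 reaches half of its change at 57% of that stretch.

Turning once more to C1-C9 and C7-N5, at 99% of the stretch of the path in which the bonds change, the electronic energy at B3LYP-D3(BJ)/def2-SVP in the gas phase is 23.3 kcal/mol below the minimum at the reactant end of the path, with C1-C9 at 1.63 Å (bond order 0.87), C7-N5 at 2.93 Å (0.01). At 99% of that stretch the path is not yet at its end: the energy there lies 14.7 kcal/mol above the minimum at the product end of the path. The step as a whole carries a -38.0 kcal/mol reaction energy at B3LYP-D3(BJ)/def2-SVP in the gas phase, in electronic energy, between the minima at the two ends of the path.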